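What sits on or next to the reacting atoms in `C/[N+:8]([CH2-:7])=[CH:2]/C#N.N#CC[CH:5]=[CH2:4]>>C[N:8]1[CH2:7][CH2:4][C@@H:5](CC#N)[C@@H:2]1C#N`? The left partner holds a chain of three atoms: C7, N8 and C2. C7 is a methylene end with a formal minus charge. N8 carries a formal plus charge and a methyl group, and a double bond joins it to C2 as drawn. C2 holds one hydrogen and a cyano group, so that group sits directly on a reacting atom. The right partner is a terminal alkene. C4 is its methylene end, and C5 holds one hydrogen and a cyanomethyl group, with a methylene between C5 and the second cyano group.

Which atoms end up bonded? In the product C2 is bonded to C5, and C7 to C4. Two bonds form, then: C2-C5 and C7-C4. C5-C4 drops to a single bond. The double bond at N8 is gone from the drawing too, and both formal charges with it, leaving N8 a neutral amine nitrogen.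

What does the product look like? It is a pyrrolidine, a five-membered ring of N8, C7, C4, C5 and C2. Every atom and group of the two partners stays in it. C7 and C4 are the two ring methylene groups, each with its two hydrogens. C2 and C5 are neighbouring ring carbons, each with its one hydrogen, and both are drawn as stereocentres. The cyano group stays on C2, the cyanomethyl group on C5 and the methyl group on N8.

What shape does the step have at its saddle point? The transition state is endo, and C2-C5 and C7-C4 form in the same step.

How high is the climb to that saddle point? No structure was relaxed in a solvent: each number there rests on single points at the gas-phase geometries and is set against the gas phase; energies are electronic, at B3LYP-D3(BJ)/def2-SVP, the barrier counted from the complex of the two partners; 0.5 kcal/mol or less counts as about the same. The calculation gives a barrier of 8.0 kcal/mol in the gas phase for this step.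

With the conductor-like model, acetonitrile raises the barrier by 0.1 kcal/mol; toluene raises it by 0.1 kcal/mol: both count as about the same as in the gas phase. With SMD, acetonitrile raises the barrier by 0.3 kcal/mol; toluene raises it by 0.3 kcal/mol: both count as about the same as in the gas phase. The conductor-like model and SMD lie within 0.5 kcal/mol of each other in the barrier, for each solvent.

By charge is meant the IAO charge. The labelled atoms are C2 with its cyano group, N8 with its methyl group, the methylene ends C7 and C4, and C5 with its cyanomethyl group: at them C2-C5 and C7-C4 form, and C5-C4 drops to a single bond. Signs aside, the labelled atoms bear 0.14 e less charge at the transition state than at the reactant end of the path. In every 100 steps computed alike whose labelled atoms bear over 0.10 e less charge, signs aside, at the transition state, acetonitrile in the conductor-like model lowers the barrier in 31, raises it in 33 and leaves it about the same in 36: this step belongs to the 36 with about the same barrier; in SMD acetonitrile leaves this step's barrier about the same.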